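In the step `C/[N:4]=[CH:2]/[O:9][c:6]1ccc(C2CC2)cn1>>C[N:4]([CH:2]=[O:9])[c:6]1ccc(C2CC2)cn1`, the left side has a methyl group on N4, and N4 is doubly bonded to C2. C2 carries one hydrogen and O9, and O9 links C2 to C6. C6 is a carbon of a pyridine ring and stands next to the ring nitrogen, while a cyclopropyl group sits on the ring carbon para to C6. On the right side, N4 carries three carbon neighbours: the methyl carbon, C2 and C6. C2 now bears O9 as the oxygen of a formamide. Between the two sides, C6-N4 forms, C6-O9 breaks, C2-N4 drops to a single bond and O9-C2 rises to a double bond.

The step drawn here, read from left to right, is a Chapman rearrangement.

The forecaster pictured N4 attacking C6 in a tight arrangement of N4, C2, O9 and C6, and it expected that geometry to cost energy. The ring nitrogen next to C6 should spread the negative charge that would build on the ring. The departing oxygen should add a second pull as it becomes a carbonyl oxygen. The remote cyclopropyl group should have little effect, and the methyl group should slightly raise the nucleophilicity of N4. The forecaster concluded that the barrier would lie above the range of easy thermal processes but below what a plain phenyl ring would need. The forecaster reasoned that exchanging an imidate for an amide should release energy. A strong carbonyl bond and a nitrogen lone pair delocalized into it should replace a weaker carbon-nitrogen double bond and an aryl ether oxygen. Moving the ring from oxygen to nitrogen should lose some conjugation, and conjugation with the amide nitrogen should partly compensate. The forecaster expected the step to be clearly downhill.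

For what follows, unless the sentence names something else, read every energy as electronic energy at ωB97M-V/def2-TZVP on geometries from B3LYP-D3(BJ)/def2-SVP in the gas phase and every barrier as measured from the reactant at its lowest located minimum. The calculation finds a barrier of 41.5 kcal/mol above the reactant at its lowest located minimum, in electronic energy at ωB97M-V/def2-TZVP//B3LYP-D3(BJ)/def2-SVP in the gas phase. The blind forecast of 33.0 kcal/mol for the barrier in electronic energy above the reactant at its lowest located minimum at ωB97M-V/def2-TZVP//B3LYP-D3(BJ)/def2-SVP in the gas phase turned out 8.5 kcal/mol too low.

The same saddle point can be read at other levels as well. Level after level on the same structures (the saddle point and the minima on both sides, from B3LYP-D3(BJ)/def2-SVP), the barrier in electronic energy above the reactant at its lowest located minimum in the gas phase reads 41.5 kcal/mol at B3LYP-D3(BJ)/def2-SVP, 41.9 kcal/mol at B3LYP/6-31G(d), 40.6 kcal/mol at B3LYP-D3(BJ)/def2-TZVP, 40.7 kcal/mol at PBE0-D3(BJ)/def2-SVP and 41.5 kcal/mol at ωB97M-V/def2-TZVP. Three comparisons start from the level of the geometries. First, going from B3LYP-D3(BJ)/def2-SVP to B3LYP/6-31G(d)//B3LYP-D3(BJ)/def2-SVP, in electronic energy in the gas phase, moves the barrier, counted from the reactant at its lowest located minimum, by 0.4 kcal/mol: the two values count as about the same. Next, going from B3LYP-D3(BJ)/def2-SVP to B3LYP-D3(BJ)/def2-TZVP//B3LYP-D3(BJ)/def2-SVP, in electronic energy in the gas phase, moves the barrier, counted from the reactant at its lowest located minimum, by 0.9 kcal/mol: the two values count as about the same. Then, going from B3LYP-D3(BJ)/def2-SVP to PBE0-D3(BJ)/def2-SVP//B3LYP-D3(BJ)/def2-SVP, in electronic energy in the gas phase, moves the barrier, counted from the reactant at its lowest located minimum, by 0.8 kcal/mol: the two values count as about the same.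

Continuum media enter last. For acetonitrile, going from the gas phase to a conductor-like polarizable continuum model of acetonitrile at B3LYP-D3(BJ)/def2-SVP, in electronic energy, lowers the barrier, counted from the reactant at its lowest located minimum, by 1.9 kcal/mol. A second model of that solvent comes next: going from the gas phase to the SMD (solvation model based on density) continuum model of acetonitrile at B3LYP-D3(BJ)/def2-SVP, in electronic energy, lowers the barrier, counted from the reactant at its lowest located minimum, by 2.4 kcal/mol. For toluene, going from the gas phase to the SMD (solvation model based on density) continuum model of toluene at B3LYP-D3(BJ)/def2-SVP, in electronic energy, lowers the barrier, counted from the reactant at its lowest located minimum, by 1.5 kcal/mol.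

There remains the place where the step leads. The path has a reaction energy of -24.9 kcal/mol between the minima at the two ends of the path, in electronic energy at B3LYP-D3(BJ)/def2-SVP in the gas phase. It also has a reaction energy of -20.9 kcal/mol between the minima at the two ends of the path, in electronic energy at ωB97M-V/def2-TZVP//B3LYP-D3(BJ)/def2-SVP in the gas phase. The step shows a reaction energy of -22.1 kcal/mol between the reactant and the product, each at its lowest located minimum, in electronic energy at ωB97M-V/def2-TZVP//B3LYP-D3(BJ)/def2-SVP in the gas phase. The blind forecast of -16.0 kcal/mol for the reaction energy in electronic energy between the reactant and the product, each at its lowest located minimum at ωB97M-V/def2-TZVP//B3LYP-D3(BJ)/def2-SVP in the gas phase turned out 6.1 kcal/mol too high.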